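What happens in this step, `Br[C:2]([CH2:5][CH2:4][CH:1]=[CH2:3])=[CH2:7]>>Br[C:2](=[CH2:5])[CH2:7][CH2:3][CH:1]=[CH2:4]`, and how high is its barrier?

Start with the groups on the reacting atoms as drawn: bromine sits on C2, which bears no hydrogen, C1 bears one hydrogen, and C3, C4, C5 and C7 are all methylene carbons. The step drawn here, read from left to right, is a Cope rearrangement.

The reactant is an open chain of six carbon atoms, and bromine is its one substituent. C7 is double-bonded to C2, C2 is joined to C5, C5 to C4, C4 to C1, and C1 is double-bonded to C3. The two double bonds, C2-C7 and C3-C1, stand at the two ends of the chain, and the single bond C4-C5 stands in its middle. The molecule has no ring and no formal charge.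

Across the step, C3-C7 forms, joining the two ends of the chain, and C4-C5 breaks. C1-C4 rises to a double bond, and so does C5-C2. C3-C1 drops to a single bond, and so does C2-C7. At the saddle point the six reacting atoms form a ring, in the chair shape. Bromine stays on C2 on both sides of the arrow.

What is new in the product is the middle bond of its chain, C3-C7, and its two methylene ends, C4 on C1 and C5 on C2. Without the labels, product and reactant are one and the same structure, `C=CCCC(=C)Br`.

Counted from the reactant at its lowest located minimum: electronic energies, gas phase, geometries from B3LYP-D3(BJ)/def2-SVP throughout. From B3LYP-D3(BJ)/def2-SVP to B3LYP-D3(BJ)/def2-TZVP this step's barrier goes from 30.9 kcal/mol to 31.8 kcal/mol: by +0.9 kcal/mol. The 506 steps of its class computed alike show -0.3 kcal/mol in the median for that change, eight of ten between -1.0 kcal/mol and +0.7 kcal/mol: this step lies over the upper end of that span. Between B3LYP-D3(BJ)/def2-SVP and B3LYP-D3(BJ)/def2-TZVP the class's median move is small, -0.3 kcal/mol: on a next step of this class computed alike it is the allowance that counts: 1.0 kcal/mol around the barrier at B3LYP-D3(BJ)/def2-SVP with the median added, as in eight of ten or more of these steps. Held against this step: the sum, 30.6 kcal/mol, lies 1.2 kcal/mol from the barrier at B3LYP-D3(BJ)/def2-TZVP, 31.8 kcal/mol: outside the allowance.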